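Given the reaction `c1c(OC)cc(cc1)N1C(C2(N(Cc3c(F)cccc3)C1=O)CCN(CC2)Cc1ccc(cc1)-c1[c:2](ccnc1)[Cl:7])=O.c1(cc[c:3](cc1)[O-:1])F>>C1(N(C(N(C21CCN(CC2)Cc1ccc(cc1)-c1cncc[c:2]1[O:1][c:3]1ccc(F)cc1)Cc1c(F)cccc1)=O)c1cc(OC)ccc1)=O.[Cl-:7]`, what is the barrier, and what lengths do the two changing bonds reach at the transition state?

The forecaster saw the structures, the bonds that change, the level and the medium, and it saw no number of the calculation. In the substrate, C2 is a carbon of the pyridine ring and bears Cl7. In the 4-fluorophenoxide, C3 bears O1, which carries the negative charge. C2-O1 forms and C2-Cl7 breaks, and in the products O1 links C2 to C3 while Cl7 stands alone as chloride. The drawing shows an attack of an anion on a halogen-bearing aromatic carbon.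

The forecaster reasoned that the ring nitrogen para to C2 could take up the negative charge, and it judged this carbon well activated. The forecaster expected the aryl group next to C2 to raise the barrier only a little, and it thought the electronic effect of that group weak. The forecaster thought that the distant rings might stabilise the reactant pair through contacts with the anion, which would add slightly to the barrier. The forecaster judged the phenoxide a delocalised and fairly soft nucleophile. It reasoned that the anion in the gas phase must concentrate charge into the ring. It expected a small entropic cost from the tighter ordering of the partners. The forecaster concluded with one figure for the barrier from these reasons. The forecaster expected the carbon-chlorine bond to be stretched at the saddle point. The forecaster reasoned that the forming carbon-oxygen bond should stand beyond a finished ether bond in length, and it expected that bond to be substantially formed because addition to the ring should carry most of the cost.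

OrbMol v2 (a neural network potential) provided both geometries and energies. For the energies, the zero is the two partners' complex, in gas-phase free energy (1 atm, 298 K, low modes after Grimme). Wiberg bond orders and charges were taken from GFN2-xTB.

The step has a barrier of 16.3 kcal/mol. The blind forecast of 18.0 kcal/mol for the barrier lies 1.7 kcal/mol over the calculated value. The step also has a -28.8 kcal/mol reaction energy from start to end of the path, the products lying together as one complex. Just one starting arrangement and conformer of the partners was followed.

For the carbon-oxygen bond, the calculation yields C2-O1 measuring 1.36 Å at the path's end and C2-O1 measuring 1.77 Å at the transition state. The guess of 1.85 Å for C2-O1 is 0.08 Å longer than the calculated value. The same saddle point has a C2-O1 bond order of 0.50 and a C3-O1 bond order of 1.21.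

The bond to chlorine shows a C2-Cl7 bond order of 0.85. The optimised structures have C2-Cl7 measuring 1.73 Å at the reactant end and C2-Cl7 measuring 1.83 Å at the saddle. The forecast of 2.08 Å for C2-Cl7 is 0.25 Å longer than the calculated value. The potential approximates ωB97M-V with def2-TZVPD. One shift fitted to DFT on steps of this kind lowered the energy of the saddle point by three tenths of a kcal/mol.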